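We begin at the amide axis, the carbon-nitrogen bond that turns. On the board we draw `Cc1cc(-n2c[c:4]([C:6]([N:2]3[CH2:1][C@H](C)OC[CH2:5]3)=[O:3])c3ccc(O[C@@H](C)c4ccc(F)cn4)nc32)n[nH]1`, compound P, and beside it `CCn1c[c:8]([C:10](=[O:7])[N:14]2[CH2:9]CC[C@H:13]2[C:11](O)=[O:12])c(=O)c2ccc(C(F)(F)F)cc21`, compound Q.

Each shows a turn around the bond from carbon to nitrogen of a tertiary amide. In both drawings the carbonyl carbon, C6 or C10, hangs on a carbon of a fused ring system, C4 or C8, and the amide nitrogen, N2 or N14, sits inside a saturated ring. The difference lies at the nitrogen. N2 belongs to a morpholine ring and has two methylene neighbours, C1 and C5. N14 belongs to a pyrrolidine ring, with methylene C9 on one side and on the other C13, which carries a carboxylic acid through C11. Walking round the morpholine ring from C1, we meet a carbon bearing a methyl group, then the ring oxygen, then a methylene, then C5.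

A neural network potential named OrbMol v2 supplied the energies and coordinates. We take compound P first and follow the two methylene neighbours of N2 as the carbonyl swings. The side of O3 of compound P is held by C1 in the form it leaves and by C5 in the form it reaches. In the form it leaves C6-N2 of compound P is 1.37 Å, at the saddle point 1.44 Å, in the form it reaches 1.37 Å. C4-C6 of compound P turns as well on the way. Now we start an energy line beside the sketch.

Gas-phase electronic energy is meant, measured from the starting form. We mark a saddle point 12.5 kcal/mol above the start for compound P. A single starting conformer stands behind each barrier. The end of compound P lies at 0.6 kcal/mol against the start, which counts as level. OrbMol v2 was trained to match ωB97M-V with def2-TZVPD.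

Turning to compound Q, we note that C8 stands next to a ring ketone, and that the ring nitrogen of that quinolone carries an ethyl group. In the form it leaves C9 of compound Q stands on the side of O7, and in the form it reaches C13 does. C10-N14 of compound Q goes from 1.35 Å in the form it leaves to 1.43 Å in the transition structure and to 1.35 Å in the form it reaches. In the form it leaves C10-O7 of compound Q is 1.23 Å, at the saddle point 1.21 Å, in the form it reaches 1.23 Å. The total of the bond angles around N14 of compound Q reads about 335° in the transition structure, against 357° in the form it leaves and 360° in the form it reaches. At the transition state the dihedral angle O7-C10-N14-C9 of compound Q comes to 58°; it is about -5° in the form it leaves and about 170° in the form it reaches. In the form it leaves the torsion angle O7-C10-N14-C13 of compound Q is about -165°, at the saddle point -68°, in the form it reaches about 0°. At the saddle point C9 and C13 of compound Q straddle the carbonyl plane and lean toward O7. C8-C10 of compound Q turns as well on the way. We keep one eye on the acid arm at the ring carbon. C13-C11 of compound Q turns as well on the way. In the form it leaves the torsion N14-C13-C11-O12 of compound Q is about 170°, at the transition state 87°, in the form it reaches about 165°. On the energy line we write a barrier of 17.6 kcal/mol for compound Q and a return barrier of compound Q of 16.5 kcal/mol. The second minimum of compound Q sits 1.1 kcal/mol above the first.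

Each molecule has a single computed saddle point here, and others may exist. We set the two energy lines side by side.

Compound Q has the higher barrier, 5.1 kcal/mol above that of compound P. We look again at the two drawings, with a morpholine ring at N2 and a pyrrolidine ring bearing its acid at N14, and with different fused rings at C4 and C8. These are different molecules, so a gap in barrier need not come from the axis alone.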